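`[CH:3]#[N+:8][CH2-:2].C[C:6]#[C:1]c1cccc(Cl)c1>>C[C:6]1=[C:1](c2cccc(Cl)c2)[CH2:2][N:8]=[CH:3]1`

`C[C:3]#[N+:8][CH2-:2].C[C:6]#[C:1]c1cccc(Cl)c1>>C[C:3]1=[N:8][CH2:2][C:1](c2cccc(Cl)c2)=[C:6]1C`

The two reactions drawn here belong to one class: read from left to right, each is a 1,3-dipolar cycloaddition of a nitrile ylide to an alkyne.

The single change between the two structures: the hydrogen member has a hydrogen on C3 of the ylide, and the methyl member has a methyl group there. C3 is a reacting atom, the ylide end of the new bond C3-C6, so the varied group sits directly on an atom that gains a bond. The ylide is a chain of three atoms, C3, N8 and C2, with a triple bond between C3 and N8, the formal positive charge on N8 and the formal negative charge on the methylene end C2. The alkyne partner is the same molecule in both members: C6 bears a methyl group, and C1 bears a phenyl ring with chlorine meta to the alkyne. Two bonds form, C3-C6 and C2-C1, and no bond breaks. C6-C1, a triple bond in the alkyne, is drawn as a double bond in the product. Each product is a neutral five-membered ring. Its ring atoms run C3, N8, C2, C1, C6, with a double bond between N8 and C3 and with C2 as the ring methylene. The product of the hydrogen member has a hydrogen on C3, that of the methyl member a methyl group.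

Both media are asked on one set of geometries, optimised in the gas phase; every barrier below is an electronic energy at B3LYP-D3(BJ)/def2-SVP; at 1.0 kcal/mol or less a gap counts as too close to call; the zero of both barriers is the separated molecules.

In the gas phase the calculation gives 7.6 kcal/mol for the hydrogen member and 6.0 kcal/mol for the methyl member; between the two lies a gap of 1.6 kcal/mol, the methyl member being the lower.

In a conductor-like polarizable continuum model of toluene, the hydrogen member has a barrier of 8.8 kcal/mol and the methyl member one of 6.6 kcal/mol, a gap of 2.2 kcal/mol with the methyl member as the lower.

The change from the gas phase to the conductor-like model of toluene moves the hydrogen member's barrier by +1.2 kcal/mol and the methyl member's by +0.6 kcal/mol: the gap (the methyl member's barrier less the hydrogen member's) goes from -1.6 kcal/mol to -2.2 kcal/mol and so moves by 0.6 kcal/mol.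

With 136 pairs of 153 reactions of this class counted, the same change of medium moves a barrier by 1.0 kcal/mol in the median and a pair's gap by 0.3 kcal/mol, sizes without sign; eight of ten gaps move by 0.5 kcal/mol or less; among the 99 pairs with a called gap in the gas phase the order is the same in the conductor-like model of toluene for 94, the other way round for none and too close to call for 5; this pair is among those counted.

With a further pair of the class in view, the gap in the gas phase stands for the gap in the conductor-like model of toluene, give or take 0.5 kcal/mol in eight cases of ten; a single barrier is another matter: its median move, 1.0 kcal/mol, is at least twice the gap's, 0.3 kcal/mol; these numbers leave aside how near the continuum model comes to the truth.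

Here the gap moves by 0.6 kcal/mol and so lies beyond the 0.5 kcal/mol that eight of ten keep; and the order stands: the lower barrier is the methyl member's in the gas phase and in the conductor-like model of toluene.

How often such an estimate holds was counted on some computed cases of the class; for further cases it may hold less often.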